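`C1CC1[N+:6](=[CH2:7])[O-:1].c1coc([C:9]#[N:5])n1>>c1coc([C:9]2=[N:5][CH2:7][N:6](C3CC3)[O:1]2)n1`

`C1CC1[N+:6](=[CH2:7])[O-:1].CCC[C:9]#[N:5]>>CCC[C:9]1=[N:5][CH2:7][N:6](C2CC2)[O:1]1`

Read from left to right, both reactions drawn here are of one class: each is a 1,3-dipolar cycloaddition of a nitrone to a cyano group.

What stays the same in both reactions is the nitrone, `[CH2:7]=[N+:6]([O-:1])C1CC1`: a methylene carbon, C7, is double-bonded to N6, which carries the cyclopropyl group and a formal positive charge, and O1 on N6 bears the formal negative charge. The other partner in each case contains a cyano group, with C9 triply bonded to N5. Two bonds form in each reaction, C7-N5 and O1-C9. C7-N6 drops to a single bond, and N5-C9 drops to a double bond. No atom leaves either molecule, and no pair of bonded atoms comes apart. The one group that is changed sits directly on C9, an atom that gains a bond. In the oxazol-2-yl member, `[N:5]#[C:9]c1ncco1`, it is an oxazole ring attached through the ring carbon between its oxygen and its nitrogen; in the propyl member, `CCC[C:9]#[N:5]`, it is an unbranched chain of three carbons. The products are `c1coc([C:9]2=[N:5][CH2:7][N:6](C3CC3)[O:1]2)n1` for the oxazol-2-yl member and `CCC[C:9]1=[N:5][CH2:7][N:6](C2CC2)[O:1]1` for the propyl member. Each holds an uncharged five-membered ring of O1, C9, N5, C7 and N6.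

No lower barrier is named where the two lie within 1.0 kcal/mol; the geometries come from the gas phase for both media; the two barriers have the same kind of zero: the separated molecules; the numbers compared are electronic energies at B3LYP-D3(BJ)/def2-SVP. In the gas phase, the oxazol-2-yl member has a barrier of 9.5 kcal/mol and the propyl member one of 13.6 kcal/mol, a gap of 4.1 kcal/mol with the oxazol-2-yl member as the lower. For the oxazol-2-yl member the barrier in a conductor-like polarizable continuum model of acetonitrile is 12.5 kcal/mol, for the propyl member it is 17.7 kcal/mol; between the two lies a gap of 5.2 kcal/mol, the oxazol-2-yl member being the lower. Between the gas phase and the conductor-like model of acetonitrile the two barriers move by +3.0 kcal/mol (the oxazol-2-yl member) and +4.1 kcal/mol (the propyl member); taken as the propyl member's barrier less the oxazol-2-yl member's, the gap is +4.1 kcal/mol in the gas phase and +5.2 kcal/mol in the conductor-like model of acetonitrile, a move of 1.1 kcal/mol. For the 36 pairs counted in this class, which 31 reactions make up, the sizes of the moves have these medians: 4.1 kcal/mol for a barrier, 1.1 kcal/mol for a gap; for eight of ten gaps the move is 2.8 kcal/mol or less; counted over the 26 pairs whose gap is called in the gas phase: the same order in the conductor-like model of acetonitrile in 23, the other order in none, too close to call in 3; the count takes in this pair too. As for a further pair of this class, the gap in the gas phase carries over to the conductor-like model of acetonitrile as it is, within 2.8 kcal/mol in eight cases of ten; a single barrier is another matter: its median move, 4.1 kcal/mol, is at least twice the gap's, 1.1 kcal/mol; none of these numbers says how accurate the continuum model is. Worked on this pair: a move of 1.1 kcal/mol, within the allowance of 2.8 kcal/mol; and the order stands: the lower barrier is the oxazol-2-yl member's in the gas phase and in the conductor-like model of acetonitrile.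

How often such an estimate holds was counted on some computed cases of the class; for further cases it may hold less often.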